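Question: for the step `N/[CH:6]=[N:1]\[CH:3](N)[NH2:9]>>N[CH:6](/[N:1]=[CH:3]/N)[NH2:9]`, whose reacting carbons C6 and C3 both carry amino groups, how high is the barrier in two kinds of calculation on one set of geometries, where does it stand among the steps of its class, and what is to be allowed for on a next step?

A carbon-nitrogen bond forms, a carbon-nitrogen bond breaks, a carbon-nitrogen single bond becomes a double bond and a carbon-nitrogen double bond becomes a single bond: this step and the other members of its class, steps that start from one molecule, taken from a public data set and computed anew, share this pattern of bonds. Membership goes by the changing bonds and by which of them share an atom, not by what else the molecule bears; the largest member has 10 non-hydrogen atoms.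

Answer: the reactant is an open chain with no ring drawn. C6 bears a hydrogen and an amino group and is joined to N1 by a double bond. N1 carries no hydrogen, and its single bond runs to C3. C3 is a saturated carbon with a hydrogen and two amino groups, one of which is N9. The amino nitrogen N9 is the atom that changes partners: N9-C6 forms and C3-N9 breaks in the same step. C6-N1 drops to a single bond, and C3-N1 rises to a double bond. At the saddle point C6, N1, C3 and N9 form a ring of four atoms. New in the product are the bond from N9 to C6, which now bears two amino groups and a hydrogen, and the double bond at C3, which now bears one amino group and a hydrogen.

The geometries come from B3LYP-D3(BJ)/def2-SVP; the barriers, electronic energies in the gas phase, count from the minimum at the reactant end of the path. This step's barrier reads 60.5 kcal/mol at B3LYP/def2-SVP and 60.7 kcal/mol at B3LYP-D3(BJ)/def2-SVP, a move by +0.2 kcal/mol. Its class, 116 steps computed alike, has a median of -0.7 kcal/mol for that change, with eight of ten from -2.3 kcal/mol to 0.0 kcal/mol: this step lies over the upper end of that span. A median move of -0.7 kcal/mol is less than the scatter around it: the allowance counts for more than the median; take the barrier at B3LYP/def2-SVP of a next step computed alike and add the median of its class; the barrier at B3LYP-D3(BJ)/def2-SVP should lie within 1.6 kcal/mol of that: of the steps counted, eight of ten or more bear that out. This step's own two misses: 0.2 kcal/mol with nothing added, 0.9 kcal/mol with the median added (59.8 kcal/mol against 60.7 kcal/mol); the second is within the allowance; for this one step adding the median widens the miss; the allowance is the greater distance from the median to an end of the span, so a step past the end nearer the median may still lie within it. The 116 steps counted include this step.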